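Read as drawn, the step has a methyl group, a furan ring and a carbonyl group on its reacting atoms: `C[C:8]1=[CH:1][C:2](=O)[C@H:3]1c1ccco1>>C/[C:8]([CH:1]=[C:2]=O)=[CH:3]\c1ccco1`. As drawn, from left to right, this step is an electrocyclic ring opening of a cyclobutenone to a vinylketene.

The reactant is a ring of four carbons: C8, C1, C2 and C3. C8 carries the methyl group and is joined by the ring's double bond to C1, which carries one hydrogen. C2 is the carbonyl carbon; its oxygen stands outside the ring, and C2 lies between C1 and C3. C3 is the one saturated ring atom and a stereocentre: it carries one hydrogen and the furan ring, which is attached through the furan carbon next to the furan oxygen. The furan ring therefore sits directly on one end of the bond that breaks, and the carbonyl oxygen is attached at the other end. The methyl group stands on C8, the ring neighbour of C3 on the side away from C2.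

Going across to the product, one bond breaks and no new connection between atoms is made. C2-C3 breaks. C2-C1 rises to a double bond. C1-C8 drops to a single bond. C8-C3 rises to a double bond. The carbon-oxygen double bond at C2 stays as drawn, so C2 ends with double bonds on both sides and forms the ketene unit of the open chain. Every group stays on the atom that carried it in the reactant: the methyl group on C8, the hydrogen on C1, and the hydrogen and the furan ring on C3. C3 is no longer a stereocentre in the product. The double bond C8-C3 is drawn with a defined geometry instead, with the methyl group and the furan ring on the same side of it. The chain of the product thus runs from the furan ring through C3, C8 and C1 to C2 and the ketene oxygen.

Counted from the minimum at the reactant end of the path, the energies are electronic, at B3LYP-D3(BJ)/def2-SVP in the gas phase; how far a bond has come is measured by the share made of its change in Wiberg bond order from end to end of the path. 19.1 kcal/mol up to the saddle point, -4.2 kcal/mol from end to end of the path. The saddle point in numbers: C2-C3 2.12 Å (bond order 0.40). At the saddle point the breaking bond has come 57% of its way; its class, 632 steps computed alike, has a median of 59%, with eight of ten from 56% to 63%: this step lies at the lower edge of that span, within a point of its end. Cut in two at their median reaction energy, -1.5 kcal/mol, these steps part so: the half with the lower reaction energies has its saddle points at a median of 58%, the other half at 60%: in this class the bonds have come less far at the saddle points of the steps with the lower reaction energies; this step is of the half with the lower reaction energies. Three classes, computed alike and ordered by their median reaction energies, each with that median and, behind it, the median of how far the bonds have come at its saddle points: 165 steps of the kind a Curtius rearrangement: -47.7 kcal/mol, 35%; 165 steps of the kind a hetero-Diels-Alder reaction of a heterodiene with an alkene: -29.0 kcal/mol, 35%; this step's own class, 632 steps: -1.5 kcal/mol, 59%. In this step's class the bonds have come within 4 points of the class's median in eight of ten or more of the steps: so much to allow for on a next step of the class; less far the lower that next step's reaction energy. At the more reliable ωB97M-V/def2-TZVP the median reaction energy for the Curtius rearrangement would be about -56 kcal/mol in place of -47.7 kcal/mol.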